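`N/[C:5](O)=[CH:4]\C[CH:7]=O`

Which bonds have to be made and broken among C4, C5, C7 and H7 in `N/[C:5](O)=[CH:4]\C[CH:7]=O>>N[C@@H:5](O)[C@H:4]1C[C:7]1=O`? A carbon-carbon bond forms, a carbon-hydrogen bond forms, a carbon-hydrogen bond breaks and a carbon-carbon double bond becomes a single bond: this step and the other members of its class, steps that start from one molecule, taken from a public data set and computed anew, share this pattern of bonds. The class takes in which changing bonds share an atom and leaves out all else in a structure; in size the members go up to 9 non-hydrogen atoms.

What is the starting molecule? It is an open chain of four carbons, `N/[C:5](O)=[CH:4]\C[CH:7]=O`. C5 carries an amino group and a hydroxyl group and is doubly bonded to C4. C4 carries one hydrogen and is joined to a methylene carbon. That methylene carbon is joined to C7, an aldehyde carbon that bears its oxygen and H7.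

Which bonds change between the named atoms? H7 passes from C7 to C5: C7-H7 breaks and C5-H7 forms. C7-C4 forms as a new bond between the two carbons on either side of the methylene carbon. C5-C4 drops to a single bond.

What do the reacting atoms make at the saddle point? C5, C4, C7 and H7 form a ring of four atoms there.

What is new in the product, `N[C@@H:5](O)[C@H:4]1C[C:7]1=O`? It has a ring of three carbons, made up of C4, the methylene carbon and C7. C7 is now a ketone carbon within that ring, and C4 bears C5 as a substituent on the ring. C5 now bears the former H7 beside its amino and hydroxyl groups.

The two barriers told here count from the minimum at the reactant end of the path; in this class one molecule passes through the saddle point; all at B3LYP-D3(BJ)/def2-SVP, geometries and harmonic frequencies too, as an ideal gas at 298.15 K and 1 atm. From electronic to Gibbs free energy a barrier adds three changes: zero-point energy, thermal enthalpy, and entropy times minus the temperature. This step's barrier: 67.8 kcal/mol in electronic energy, 66.7 kcal/mol in free energy; the correction is -1.1 kcal/mol.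

Four in five of 53 counted steps of the class show a correction from -4.1 kcal/mol to -1.1 kcal/mol, median -3.0 kcal/mol; this step's correction lies at the upper end of that range. To estimate a further step of this class, take 3.0 kcal/mol off its electronic barrier and expect to be within 1.9 kcal/mol, as for at least four in five counted steps. Applied here the rule yields 64.8 kcal/mol, the calculation 66.7 kcal/mol; that leaves 1.9 kcal/mol, which is inside the margin.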